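Start with the reaction as drawn, `C/[N+:4]([CH2-:5])=[CH:2]/C#N.CC(=O)[C:9](C)=[CH2:3]>>CC(=O)[C@:9]1(C)[C@H:2](C#N)[N:4](C)[CH2:5][CH2:3]1`, and look at what sits on the reacting atoms. What do you find on the left? You find two molecules. One is `C/[N+:4]([CH2-:5])=[CH:2]/C#N`, and its reacting core runs C2, N4, C5. C2 carries one hydrogen and a cyano group. N4 carries a methyl group and the formal positive charge. C5 is a methylene end with the formal negative charge. The other molecule is `CC(=O)[C:9](C)=[CH2:3]`, and its double bond joins C9 to C3. C3 is a methylene end with two hydrogens. C9 has no hydrogen: it carries a methyl group and an acetyl group, and the carbonyl carbon of that acetyl group stands right next to this reacting atom.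

The step drawn here, read from left to right, is a 1,3-dipolar cycloaddition of an azomethine ylide to an alkene.

Now take the step bond by bond. Which new bonds do you draw? There are two: C2-C9 forms, and C5-C3 forms. Look at how the ends pair up. C2, with its cyano group, meets C9, with its methyl and acetyl groups, while the two methylene ends, C5 and C3, meet each other. C9-C3 drops to a single bond, and so does C2-N4.

What comes out on the right? The product is `CC(=O)[C@:9]1(C)[C@H:2](C#N)[N:4](C)[CH2:5][CH2:3]1`, which holds a ring of five atoms, four carbons and one nitrogen. Walk round it and you pass N4, C2, C9, C3 and C5, then return to N4. C2 still bears its hydrogen and its cyano group. C9 still bears its methyl and acetyl groups. N4 still bears its methyl group and is drawn with no formal charge. C3 and C5 are now neighbouring methylene groups in the ring. C2 and C9 are adjacent stereocentres as drawn, so the cyano group and the acetyl group stand on neighbouring ring atoms. The transition state of this step is exo, with the acetyl carbonyl group s-trans to the reacting C9-C3 double bond.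

How far have the two new bonds come when the path crosses its saddle point?

A bond's progress is the share made of its change in Wiberg bond order from end to end of the path; the energies, electronic, in the gas phase, at B3LYP-D3(BJ)/def2-SVP, count from the complex of the two partners. The barrier comes to 9.3 kcal/mol, the reaction energy to -35.1 kcal/mol. The saddle point has C2-C9 at 2.67 Å (bond order 0.18) and C5-C3 at 2.22 Å (bond order 0.36). There the two forming bonds have come 28% of their way on the mean; in its class, 258 steps computed alike, the median is 27% and eight of ten lie between 20% and 30%: this step lies inside that span. Halved at the median of their reaction energies, -43.0 kcal/mol, these steps show a median of 26% at the saddle points of the more downhill half and of 27% in the other half: within a point of each other: in this class the two halves do not part; this step is of the less downhill half. Three classes computed alike, in the order of their median reaction energies, each with that median and with the median of how far the bonds have come at its saddle points: this step's class, 258 steps: -43.0 kcal/mol, 27%; a hetero-Diels-Alder reaction of a diene with a heterodienophile, 614 steps: -15.4 kcal/mol, 43%; a loss of dihydrogen from a cyclohexa-1,4-diene to an arene, 45 steps: -3.4 kcal/mol, 47%. In this step's class the bonds have come within 7 points of the class's median in eight of ten or more of the steps: so much to allow for on a next step of the class. For steps of this kind the more reliable ωB97M-V/def2-TZVP puts the reaction energy about 9 kcal/mol lower than B3LYP-D3(BJ)/def2-SVP does, which would make it about -44 kcal/mol for this step. At ωB97M-V/def2-TZVP the median reaction energy for this step's class would be about -52 kcal/mol in place of -43.0 kcal/mol.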